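`CO[c:2]1[cH:7][cH:5]o[cH:8]1.CN(C)C(=O)C[CH:4]=[O:1]`

Notes to self on this step. The methoxy group sits on C2, and C2 is bonded to C7 and to C8. C8 and C5 both carry hydrogen and both touch the ring oxygen of the five-membered ring. On the other molecule, C4 is the aldehyde carbon, doubly bonded to O1, and a methylene links it to the dimethylamide group.

The step as drawn: `CO[c:2]1[cH:7][cH:5]o[cH:8]1.CN(C)C(=O)C[CH:4]=[O:1]>>CO[C:2]1=[CH:7][C@H:5]2O[C@@H:8]1[O:1][C@@H:4]2CC(=O)N(C)C`. Two bonds form, C5-C4 and C8-O1. C4-O1 drops to a single bond and C7-C2 rises to a double bond, while C5-C7 and C2-C8 each drop to a single bond.

The step drawn here, read from left to right, is a hetero-Diels-Alder reaction of a diene with a heterodienophile.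

The forecaster reasoned that losing the ring's aromatic stabilization should raise the barrier and limit the energy released. It reasoned that a strong carbon-oxygen double bond should also release less than an all-carbon case. It mistakenly took the methoxy group to push density toward C5, when that group in fact pushes it toward C8, and it reasoned that the amide should make C4 a better electrophile. The forecaster judged that a thermally reluctant diene with no Lewis acid should outweigh this help on the barrier. It expected the product to lie below the separated molecules.

Now the energies. What follows is electronic energy at ωB97M-V/def2-TZVP on geometries from B3LYP-D3(BJ)/def2-SVP in the gas phase, with each barrier counted from the separated molecules, wherever nothing else is named.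

For the saddle point, the calculation gives a 22.6 kcal/mol barrier above the separated molecules, in electronic energy at ωB97M-V/def2-TZVP//B3LYP-D3(BJ)/def2-SVP in the gas phase. The blind forecast of 27.0 kcal/mol for the barrier in electronic energy above the separated molecules at ωB97M-V/def2-TZVP//B3LYP-D3(BJ)/def2-SVP in the gas phase came out 4.4 kcal/mol too high.

Next, the same structures under other methods: with the saddle point and the minima on both sides kept as optimised at B3LYP-D3(BJ)/def2-SVP, the barrier in electronic energy above the separated molecules in the gas phase comes to 19.5 kcal/mol at B3LYP-D3(BJ)/def2-SVP, 24.5 kcal/mol at B3LYP-D3(BJ)/def2-TZVP, 22.9 kcal/mol at M06-2X/6-311+G(d,p) and 22.6 kcal/mol at ωB97M-V/def2-TZVP. Keeping the functional, set against B3LYP-D3(BJ)/def2-SVP, B3LYP-D3(BJ)/def2-TZVP//B3LYP-D3(BJ)/def2-SVP raises the barrier, counted from the separated molecules, by 5.0 kcal/mol; both barriers are in electronic energy in the gas phase. With a different functional and basis, set against B3LYP-D3(BJ)/def2-SVP, M06-2X/6-311+G(d,p)//B3LYP-D3(BJ)/def2-SVP raises the barrier, counted from the separated molecules, by 3.4 kcal/mol; both barriers are in electronic energy in the gas phase.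

Last come the continuum media, noted one at a time. Going from the gas phase to a conductor-like polarizable continuum model of acetonitrile at B3LYP-D3(BJ)/def2-SVP, in electronic energy, moves the barrier, counted from the separated molecules, by 0.5 kcal/mol: the two values count as about the same. With the second model of that medium, going from the gas phase to the SMD (solvation model based on density) continuum model of acetonitrile at B3LYP-D3(BJ)/def2-SVP, in electronic energy, moves the barrier, counted from the separated molecules, by 0.6 kcal/mol: the two values count as about the same. Changing the medium, going from the gas phase to a conductor-like polarizable continuum model of toluene at B3LYP-D3(BJ)/def2-SVP, in electronic energy, moves the barrier, counted from the separated molecules, by 0.3 kcal/mol: the two values count as about the same. And with the second model once more, going from the gas phase to the SMD (solvation model based on density) continuum model of toluene at B3LYP-D3(BJ)/def2-SVP, in electronic energy, moves the barrier, counted from the separated molecules, by 0.7 kcal/mol: the two values count as about the same.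

Now where the step leads. The path ends with a reaction energy of 5.6 kcal/mol between the minima at the two ends of the path, in electronic energy at ωB97M-V/def2-TZVP//B3LYP-D3(BJ)/def2-SVP in the gas phase. The geometry's own method gives a reaction energy of 11.8 kcal/mol between the minima at the two ends of the path, in electronic energy at B3LYP-D3(BJ)/def2-SVP in the gas phase. The step also has a reaction energy of -5.8 kcal/mol between the separate, relaxed molecules of the two sides, in electronic energy at ωB97M-V/def2-TZVP//B3LYP-D3(BJ)/def2-SVP in the gas phase. On the energy of reaction, the blind forecast of -8.0 kcal/mol for the reaction energy in electronic energy between the separate, relaxed molecules of the two sides at ωB97M-V/def2-TZVP//B3LYP-D3(BJ)/def2-SVP in the gas phase came out 2.2 kcal/mol too low.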